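Read as drawn, `O=[CH:3][CH2:1]O.C[CH:7](C)O>>C[C:7](C)(O)[CH:3]=O.O[CH3:1]` pairs a two-carbon aldehyde with a secondary alcohol. In the aldehyde `O=[CH:3][CH2:1]O`, the reacting carbon C3 bears the carbonyl oxygen and one hydrogen, and its neighbour C1 is a methylene carbon carrying a hydroxyl group. In the alcohol `C[CH:7](C)O`, the reacting carbon C7 bears a hydroxyl group, two methyl groups and the hydrogen H7. The steps classed with this one are steps that start from two molecules, taken from a public data set and computed anew; they share one pattern of bonds with it: a carbon-carbon bond forms, a carbon-hydrogen bond forms, a carbon-carbon bond breaks and a carbon-hydrogen bond breaks. The sorting looks at the changing bonds and at which of them share an atom, at nothing beyond in the molecules; the members hold up to 10 non-hydrogen atoms. Four bonds change between these two molecules, two breaking and two forming. In the aldehyde, C1-C3 breaks, the one bond that links the methylene carbon to the carbonyl carbon. In the alcohol, C7-H7 breaks. The two ends of that broken alcohol bond find new partners at the two ends of the broken aldehyde bond: C7-C3 forms at the carbonyl carbon, and H7-C1 forms at the methylene carbon. At the saddle point, C1, C3, C7 and H7 form a ring of four atoms. The new carbon-carbon bond gives `C[C:7](C)(O)[CH:3]=O`, in which C7 bears the aldehyde group where H7 stood, and the new bond to hydrogen gives methanol, `[CH3:1]O`, with C1 now a methyl carbon. Electronic energies in the gas phase, barriers from the separated molecules; both levels on geometries from B3LYP-D3(BJ)/def2-SVP. +1.5 kcal/mol: by so much this step's barrier moves from M06-2X/def2-TZVP, 74.6 kcal/mol, to ωB97M-V/def2-TZVP, 76.1 kcal/mol. Eight of ten of the 86 steps of its class computed alike show a move between +0.8 kcal/mol and +1.9 kcal/mol, with a median of +1.5 kcal/mol: this step lies inside that span. For a next step of this class computed alike, add the class's median to its barrier at M06-2X/def2-TZVP and allow 0.7 kcal/mol either way for the barrier at ωB97M-V/def2-TZVP: eight of ten or more of the counted steps lay inside. Taken as it is, this step's barrier at M06-2X/def2-TZVP misses the one at ωB97M-V/def2-TZVP by 1.5 kcal/mol; once the median is added the distance is 0.0 kcal/mol (the sum: 76.1 kcal/mol): within the allowance. This step is itself among the 86 steps counted.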